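The pentafluorophenyl member: `C[C@@H:5]1[C:2](=O)[CH:3]=[C:6]1c1c(F)c(F)c(F)c(F)c1F>>C/[CH:5]=[C:6](/c1c(F)c(F)c(F)c(F)c1F)[CH:3]=[C:2]=O`. The 1,3-dioxolan-2-yl member: `C[C@@H:5]1[C:2](=O)[CH:3]=[C:6]1C1OCCO1>>C/[CH:5]=[C:6](/C1OCCO1)[CH:3]=[C:2]=O`. Each of the two reactions drawn here, read from left to right, is an electrocyclic ring opening of a cyclobutenone to a vinylketene.

Same in both: the reactant is built on a four-membered carbon ring that holds a ketone and one ring double bond. Going round the ring, C2 carries the carbonyl oxygen, C3 bears one hydrogen, C6 bears the group that varies, and C5 is a stereocentre with a methyl group and one hydrogen. The ring double bond joins C3 and C6. C5 closes the ring through single bonds to C6 and C2.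

The one bond that breaks is C2-C5, and no bond forms between atoms that were apart. C2-C3 rises to a double bond, C6-C5 rises to a double bond, and C3-C6 drops to a single bond.

The one thing changed is the group on C6. In the pentafluorophenyl member it is a benzene ring with fluorine on all five free positions, attached through its remaining carbon. In the 1,3-dioxolan-2-yl member it is a saturated five-membered ring of three carbons and two oxygens, attached through the carbon between the two oxygens. C6 keeps the same three neighbours, and it is directly bonded to C5, an atom of the breaking bond.

Each product is an open-chain vinylketene: the ketene unit is C3 and C2 with its oxygen on C2, a single bond links it to C6, and the methyl group stays on C5 at the end of the chain.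

Electronic energy and the gas phase apply to every barrier here; each structure is the one optimised at B3LYP-D3(BJ)/def2-SVP, whatever the level of its energy; the two barriers have the same kind of zero: the reactant at its lowest located minimum; which barrier is the lower is said only for gaps over 1.0 kcal/mol.

At M06-2X/def2-TZVP, the pentafluorophenyl member has a barrier of 32.8 kcal/mol and the 1,3-dioxolan-2-yl member one of 30.9 kcal/mol, a gap of 1.9 kcal/mol with the 1,3-dioxolan-2-yl member as the lower.

The pentafluorophenyl member's barrier stands at 33.7 kcal/mol and the 1,3-dioxolan-2-yl member's at 31.9 kcal/mol at ωB97M-V/def2-TZVP; the gap is 1.8 kcal/mol, and the lower barrier is the 1,3-dioxolan-2-yl member's.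

The change from M06-2X/def2-TZVP to ωB97M-V/def2-TZVP moves the pentafluorophenyl member's barrier by +0.9 kcal/mol and the 1,3-dioxolan-2-yl member's by +1.0 kcal/mol; with its sign, as the 1,3-dioxolan-2-yl member's barrier less the pentafluorophenyl member's, the gap reads -1.9 kcal/mol and then -1.8 kcal/mol: a move of 0.1 kcal/mol.

Over 350 counted pairs, made of 307 reactions of this class, the same change of level moves a barrier by 0.8 kcal/mol in the median and a pair's gap by 0.2 kcal/mol, sizes without sign; eight of ten gaps move by 0.4 kcal/mol or less; where the gap is called at M06-2X/def2-TZVP, in 223 pairs, the order holds at ωB97M-V/def2-TZVP in 205, turns in none and is too close to call in 18; the count takes in this pair too.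

For a further pair of this class, the gap at M06-2X/def2-TZVP stands for the gap at ωB97M-V/def2-TZVP, give or take 0.4 kcal/mol in eight cases of ten; a barrier by itself moves by 0.8 kcal/mol in the median, at least twice as far as a gap (0.2 kcal/mol); how true either level is lies outside these numbers.

This pair's gap moves by 0.1 kcal/mol, within the allowance of 0.4 kcal/mol; the pair's order holds: the 1,3-dioxolan-2-yl member has the lower barrier at M06-2X/def2-TZVP and at ωB97M-V/def2-TZVP.

How often such an estimate holds was counted on some computed cases of the class; for further cases it may hold less often.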